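`CC(C)(C)[CH:9]=[N+:7]=[N-:5].N#CC[C:3]#[CH:2]>>CC(C)(C)[C@@H:9]1[N:7]=[N:5][C:3](CC#N)=[CH:2]1`

`c1ccc([CH:9]=[N+:7]=[N-:5])cc1.N#CC[C:3]#[CH:2]>>N#CC[C:3]1=[CH:2][C@H:9](c2ccccc2)[N:7]=[N:5]1`

The two reactions shown share their class: either one, taken from left to right as drawn, is a 1,3-dipolar cycloaddition of a diazo compound to an alkyne.

One thing separates the two structures: the group on C9, tert-butyl in the tert-butyl member, phenyl in the phenyl member. Left-hand side, both members: two separate molecules. One is the diazo compound, the open chain C9, N7, N5, with C9 carrying one hydrogen and the group, a formal plus charge on N7 and a formal minus charge on N5. The other is the alkyne: terminal carbon C2 carries a hydrogen, inner carbon C3 carries a cyanomethyl group. Right-hand side, both members: one neutral molecule with a ring of five atoms, running C9, N7, N5, C3, C2 and back to C9. Two bonds form, C9-C2 and N5-C3. C9-N7 drops to a single bond. C2-C3, drawn triple on the left, is drawn double on the right. The formal charges are gone. Where the group sits: directly on C9 on both sides, so on an atom whose bonds change. In the tert-butyl member its quaternary carbon is the atom bonded to C9, in the phenyl member a ring carbon. On the right, C9 is a ring atom bonded to N7, C2, its hydrogen and the group.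

The four reaction energies are electronic energies, computed for the gas phase; lower means further towards the negative; at 1.0 kcal/mol or less apart, two reaction energies are too close to call; a reaction energy is, for both members, the difference between the separate, relaxed molecules of the two sides, left-hand side subtracted from right-hand side; reactants and products keep the structures optimised at B3LYP-D3(BJ)/def2-SVP, at whichever level their energy is computed.

The tert-butyl member's reaction energy at B3LYP-D3(BJ)/def2-SVP amounts to -61.1 kcal/mol, the phenyl member's to -52.3 kcal/mol; the difference comes to 8.8 kcal/mol, and the lower value belongs to the tert-butyl member.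

At ωB97M-V/def2-TZVP the tert-butyl member shows a reaction energy of -63.4 kcal/mol, the phenyl member one of -56.4 kcal/mol; the tert-butyl member's reaction energy is the lower of the two, by 7.0 kcal/mol.

The phenyl member's reaction energy less the tert-butyl member's equals the energy of an exchange on paper, in which the phenyl member's reaction runs forwards and the tert-butyl member's backwards.

On going from B3LYP-D3(BJ)/def2-SVP to ωB97M-V/def2-TZVP the reaction energy of the tert-butyl member shifts by -2.3 kcal/mol, the one of the phenyl member by -4.1 kcal/mol: the difference goes from +8.8 kcal/mol to +7.0 kcal/mol, a change of 1.8 kcal/mol.

For 329 pairs from 315 reactions of the class, a reaction energy shifts by 2.5 kcal/mol in the median, a difference by 0.5 kcal/mol (sizes only); eight in ten differences change by 1.6 kcal/mol at most; for the 261 pairs that can be ranked at B3LYP-D3(BJ)/def2-SVP, the ranking at ωB97M-V/def2-TZVP is the same in 236, reversed in 6 and too close to call in 19; this pair is part of that count.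

If the pair is a new one of this class, estimate the difference at ωB97M-V/def2-TZVP by the one at B3LYP-D3(BJ)/def2-SVP; eight times out of ten the two lie within 1.6 kcal/mol; the ranking is kept in 236 of 261 ranked pairs; one reaction energy alone shifts by 2.5 kcal/mol in the median, at least double the 0.5 kcal/mol of a difference; the accuracy of either level is not what these counts test.

Carried over unchanged, this pair's difference would be off by 1.8 kcal/mol, outside the 1.6 kcal/mol allowed; the ranking is the same both times: the tert-butyl member lies lower at B3LYP-D3(BJ)/def2-SVP and at ωB97M-V/def2-TZVP.

How often such an estimate holds was counted on some computed cases of the class; for further cases it may hold less often.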